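Both molecules on the left of the drawing carry a carbonyl carbon with a heteroatom group on it, a hydroxyl group in one and an amino group in the other: `C=[C:9](C)[C:8](=O)O.C[C:4](=O)[NH2:1]>>C=[C:9](C)[C:4](C)=O.O=[C:8](O)[NH2:1]`. The bonds that change in this step: a carbon-carbon bond forms, a carbon-nitrogen bond forms, a carbon-carbon bond breaks and a carbon-nitrogen bond breaks; the members of its class, steps that start from two molecules, drawn from a public data set and recomputed here, share this pattern. The sorting looks at the changing bonds and at which of them share an atom, at nothing beyond in the molecules; the members hold up to 10 non-hydrogen atoms.

The acid is methacrylic acid. Its carboxyl carbon C8 bears a carbonyl oxygen and a hydroxyl group, and is singly bonded to C9. C9 is an alkene carbon: it bears a methyl group and is double-bonded to a methylene end. The amide is acetamide. Its carbonyl carbon C4 bears a methyl group and a carbonyl oxygen, and is singly bonded to N1, a nitrogen with two hydrogens. C8-C9 breaks in the acid, between the carboxyl carbon and the alkene carbon. C4-N1 breaks in the amide, between the carbonyl carbon and the nitrogen. C4-C9 forms across the two molecules, a new bond from the amide's carbonyl carbon to the alkene carbon. N1-C8 forms across them as well, a new bond from the nitrogen to the carboxyl carbon. At the saddle point C4, C9, C8 and N1 form a ring of four atoms. One product, methyl isopropenyl ketone, has C4 bearing the alkene carbon C9 in place of the nitrogen; the other, carbamic acid, has C8 bearing N1 in place of the alkene carbon, beside its carbonyl oxygen and hydroxyl group.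

Both barriers count from the separated molecules, at B3LYP-D3(BJ)/def2-SVP, with geometries and harmonic frequencies of that level, as ideal gases at 298.15 K and 1 atm each; in this class two molecules meet at the saddle point. To reach a free energy of activation the electronic barrier is corrected for zero-point energy, for thermal enthalpy and, through minus the temperature times its change, for entropy. This step has an electronic barrier of 75.7 kcal/mol; in free energy it stands at 90.1 kcal/mol: a correction of +14.4 kcal/mol. Two molecules become one unit at the saddle point, so free motion turns into vibration: the entropy term alone comes to +15.0 kcal/mol. Four in five of 34 counted steps of the class show a correction from +12.4 kcal/mol to +15.6 kcal/mol, median +13.6 kcal/mol; this step's correction lies inside that range. For a further step of the class: its electronic barrier plus 13.6 kcal/mol, margin 2.0 kcal/mol: enough in at least four of five counted steps. Here: 89.3 kcal/mol by the sum, 90.1 kcal/mol by the calculation: 0.8 kcal/mol apart, inside the margin.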